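What has to change for `[CH2:9]=[CH:6][C:1](=[CH2:8])[NH:7]O` to become `[CH2:8]=[C:1]1[CH-:6][CH2:9][N@@H+:7]1O`? One new bond is needed: N7-C9 forms. N7 already sits on C1, C1 carries C6, and C6 carries C9, so a ring closes. As drawn, C6-C9 drops to a single bond. The product is written with a positive formal charge on N7 and a negative one on C6, while the methylene end C8 stays outside the new ring. At the saddle point the reacting atoms form a ring of four atoms. The whole step reads `O[NH:7][C:1](=[CH2:8])[CH:6]=[CH2:9]>>O[N@H+:7]1[CH2:9][CH-:6][C:1]1=[CH2:8]`.

A sceptic asks at once under which convention any energy of this step is quoted. Here the level is B3LYP-D3(BJ)/def2-SVP in the gas phase and the energies are given in electronic energy, unless something else is named; a barrier is counted from the minimum at the reactant end of the path. All other levels are single points on the saddle point and the minima optimised at that level.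

How high is the climb to the saddle point? For this ring closure the calculation finds a barrier of 64.5 kcal/mol in electronic energy above the minimum at the reactant end of the path at B3LYP-D3(BJ)/def2-SVP in the gas phase. And where does the path end? The product minimum comes with a reaction energy in electronic energy between the minima at the two ends of the path at B3LYP-D3(BJ)/def2-SVP in the gas phase that comes to 55.9 kcal/mol.

A barrier is a barrier at some level. How much of this number belongs to the level chosen? The nearest relative in name keeps the basis set. It yields a barrier of 64.9 kcal/mol in electronic energy above the minimum at the reactant end of the path at B3LYP/def2-SVP//B3LYP-D3(BJ)/def2-SVP in the gas phase. Set against the geometry's own level, in electronic energy in the gas phase, the change from B3LYP-D3(BJ)/def2-SVP to B3LYP/def2-SVP//B3LYP-D3(BJ)/def2-SVP moves the barrier, counted from the minimum at the reactant end of the path, by 0.4 kcal/mol, which counts as about the same. The end of the path has a reaction energy in electronic energy between the minima at the two ends of the path at B3LYP/def2-SVP//B3LYP-D3(BJ)/def2-SVP in the gas phase that comes to 56.5 kcal/mol.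

What happens when both parts of the level's name change? The next single points give a barrier of 66.7 kcal/mol in electronic energy above the minimum at the reactant end of the path at M06-2X/def2-TZVP//B3LYP-D3(BJ)/def2-SVP in the gas phase. For the shift, in electronic energy in the gas phase, the change from B3LYP-D3(BJ)/def2-SVP to M06-2X/def2-TZVP//B3LYP-D3(BJ)/def2-SVP raises the barrier, counted from the minimum at the reactant end of the path, by 2.1 kcal/mol. Between the two minima stands a reaction energy in electronic energy between the minima at the two ends of the path at M06-2X/def2-TZVP//B3LYP-D3(BJ)/def2-SVP in the gas phase that comes to 56.0 kcal/mol.

One level remains, sharing its basis set with the previous one. What does it make of the product end? It returns a reaction energy in electronic energy between the minima at the two ends of the path at ωB97M-V/def2-TZVP//B3LYP-D3(BJ)/def2-SVP in the gas phase that comes to 55.2 kcal/mol. For the climb it has a barrier of 65.5 kcal/mol in electronic energy above the minimum at the reactant end of the path at ωB97M-V/def2-TZVP//B3LYP-D3(BJ)/def2-SVP in the gas phase. Does this move the starting number? Here in electronic energy in the gas phase, the change from B3LYP-D3(BJ)/def2-SVP to ωB97M-V/def2-TZVP//B3LYP-D3(BJ)/def2-SVP moves the barrier, counted from the minimum at the reactant end of the path, by 1.0 kcal/mol, which counts as about the same.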